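`O=[c:9]1[o:7][c:3](-c2cccc(Cc3ccccc3)c2)[n:2][s:6]1>>O=[C:9]=[O:7].c1ccc(Cc2cccc([C:3]#[N+:2][S-:6])c2)cc1`

`CC(=O)c1cccc(-[c:3]2[n:2][s:6][c:9](=O)[o:7]2)c1>>CC(=O)c1cccc([C:3]#[N+:2][S-:6])c1.O=[C:9]=[O:7]`

Each of the two reactions drawn here, read from left to right, is a loss of carbon dioxide from a 1,3,4-oxathiazol-2-one to a nitrile sulfide.

Both reactions start from the same five-membered heterocycle, with one sulfur, one nitrogen, one ring oxygen and two ring carbons. Going round it, C3 is double-bonded to N2, N2 is bonded to S6, S6 to the carbonyl carbon C9, C9 to O7, and O7 back to C3. C3 also carries a benzene ring. The drawn change is the same in the benzyl member and the acetyl member: C3-O7 breaks, and S6-C9 breaks. C9-O7 rises to a double bond, and C3-N2 rises to a triple bond. C9 leaves with O7 and its carbonyl oxygen as carbon dioxide. The other product is a nitrile sulfide, a chain of C3, N2 and S6 in which N2 bears a positive formal charge and the terminal S6 a negative one, and the benzene ring stays on C3.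

The one group that differs stands on that benzene ring. In the benzyl member it is a methylene carrying a phenyl ring; in the acetyl member it is a carbonyl carrying a methyl group. In both members it occupies the meta position relative to the ring carbon bound to C3, so two ring bonds lie between that carbon and the point of attachment. The group is thus further off, bound neither to a reacting atom nor to a neighbour of one, and it passes unchanged into the nitrile sulfide.

No lower barrier is named where the two lie within 1.0 kcal/mol; no structure is optimised anew for either level: the geometries are those of B3LYP-D3(BJ)/def2-SVP; a barrier means, for both members, the height above the reactant at its lowest located minimum; the kind of energy and the medium stay the same throughout: electronic energy, in the gas phase.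

At B3LYP-D3(BJ)/def2-SVP one finds a barrier of 33.5 kcal/mol for the benzyl member and of 34.7 kcal/mol for the acetyl member; the gap is 1.2 kcal/mol, and the lower barrier is the benzyl member's.

The barriers at ωB97M-V/def2-TZVP are 41.0 kcal/mol for the benzyl member and 42.3 kcal/mol for the acetyl member: the benzyl member has the lower one, by 1.3 kcal/mol.

Going from B3LYP-D3(BJ)/def2-SVP to ωB97M-V/def2-TZVP, the barrier of the benzyl member moves by +7.5 kcal/mol, that of the acetyl member by +7.6 kcal/mol; the gap, the acetyl member's barrier less the benzyl member's, goes from +1.2 kcal/mol to +1.3 kcal/mol: a move of 0.1 kcal/mol.

Across 189 counted pairs of 157 reactions in this class, the same change of level moves a barrier by 7.5 kcal/mol in the median and a pair's gap by 0.4 kcal/mol, sizes without sign; eight of ten gaps move by 1.0 kcal/mol or less; 73 of the pairs have a gap that is called at B3LYP-D3(BJ)/def2-SVP: at ωB97M-V/def2-TZVP the order is kept in 71 of these, turned round in none and too close to call in 2; the count holds this pair too.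

Should a further pair of this class come up, the gap at B3LYP-D3(BJ)/def2-SVP stands for the gap at ωB97M-V/def2-TZVP, give or take 1.0 kcal/mol in eight cases of ten; a barrier by itself moves by 7.5 kcal/mol in the median, at least twice as far as a gap (0.4 kcal/mol); these numbers leave aside how near either level comes to the truth.

The gap of this pair moves by 0.1 kcal/mol, which lies within the 1.0 kcal/mol of eight in ten; and the order stands: the lower barrier is the benzyl member's at B3LYP-D3(BJ)/def2-SVP and at ωB97M-V/def2-TZVP.

How often such an estimate holds was counted on some computed cases of the class; for further cases it may hold less often.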